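`C[C@H:8]1[C:9](=O)[CH:2]=[C:3]1C1CCC1`

C8 carries a methyl group and one hydrogen, and it is the one stereocentre drawn in the reactant. Its neighbour C3 carries a cyclobutyl group, attached through a ring carbon that bears one hydrogen. C2 carries one hydrogen, and C9 is a carbonyl carbon whose oxygen is its only group outside the ring. The whole reaction as drawn is `C[C@H:8]1[C:9](=O)[CH:2]=[C:3]1C1CCC1>>C/[CH:8]=[C:3](\C1CCC1)[CH:2]=[C:9]=O`. The reactant is an all-carbon four-membered ring holding a ketone and one ring double bond. Inside that ring, C8 is joined to C3 and C9, while C2 sits between C9 and C3 and is double-bonded to C3. The reaction breaks C9-C8, the single bond between the carbonyl carbon and the methyl-bearing carbon, and the ring opens. C3-C8 rises to a double bond, C9-C2 rises to a double bond, and C2-C3 drops to a single bond. In the open-chain product, C9 bears two double bonds, one to its oxygen and one to C2, and C8 is no longer a stereocentre.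

A card (the numbers of one class's reactions, counted together) of this reaction's class rests on 40 reactions that we have computed ourselves; each is, as drawn, an electrocyclic ring opening of a cyclobutenone to a vinylketene; without exception they start from a 4-methylcyclobutenone with a group at position 3; the card takes, of each reaction, the path that forms the new stereogenic double bond in the (E) form. Energies are electronic energies at ωB97M-V/def2-TZVP//B3LYP-D3(BJ)/def2-SVP in the gas phase; a barrier counts from the minimum at the reactant end of the path. Eight of ten barriers of the card lie between 28.8 kcal/mol and 32.1 kcal/mol; the median is 31.4 kcal/mol. Tried on its own members, each left out in turn, the median of the others misses the calculated barrier by 1.0 kcal/mol on the mean; 78% of these estimates lie within two kcal/mol. Without this reaction in the count the card's median, its estimate, is 31.4 kcal/mol. For this reaction the calculation gives a barrier of 28.9 kcal/mol. This reaction's barrier falls at the lower edge of the span of eight of ten of the card's barriers, within 0.1 kcal/mol of that end. The estimate came out 2.5 kcal/mol too high, a miss larger than the card's mean error of 1.0 kcal/mol. At the saddle point, the card has C9-C8 between 2.09 Å and 2.14 Å in eight of ten reactions and estimates 2.11 Å; calculated: 2.10 Å.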